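Notes on this step, groups at the reacting atoms to start with, all as drawn in `C[CH:6]=[N+:7]=[N-:2].CN(C)[CH:3]=[CH2:4]>>CN(C)[C@H:3]1[N:2]=[N:7][C@@H:6](C)[CH2:4]1`. In the diazo compound `C[CH:6]=[N+:7]=[N-:2]`, C6 bears a methyl group and one hydrogen and is bonded to N7, the central nitrogen, which carries the formal plus charge. N2, the terminal nitrogen, carries the formal minus charge and bears no group at all. In the alkene `[CH2:4]=[CH:3]N(C)C`, C3 bears one hydrogen and a dimethylamino group, attached through its nitrogen, so that nitrogen with its two methyl groups sits right next to the reacting carbon. C4 is the unsubstituted methylene end, with two hydrogens. So each partner has one substituted reacting carbon, C6 and C3, and the two partners differ in what they place there: a methyl group on C6, a dimethylamino group on C3.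

The step drawn here, read from left to right, is a 1,3-dipolar cycloaddition of a diazo compound to an alkene.

Now the account of the bonds, reading the two sides of the drawing against each other. Two bonds form. C6-C4 joins the methyl-bearing carbon of the diazo compound to the methylene end of the alkene. N2-C3 joins the terminal nitrogen to the carbon that carries the dimethylamino group. C4-C3 drops to a single bond, and C6-N7 drops to a single bond as well. N7-N2 is drawn as a double bond on both sides of the arrow. The formal charges on N7 and N2 are gone in the product `C[C@H]1C[C@@H](N(C)C)N=N1`.

That product is a single ring of five atoms. Going round it: C3, N2, N7, C6, C4, and back to C3. C4 remains a methylene group and now stands between the two substituted ring carbons. C3 keeps its hydrogen and its dimethylamino group, and C6 keeps its hydrogen and its methyl group, and the drawing gives both carbons a defined configuration. Neither substituent changes any bond of its own in the drawing. At the saddle point the reacting atoms form a ring of five atoms: C6, C4, C3, N2 and N7.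

At B3LYP-D3(BJ)/def2-SVP in the gas phase: electronic energies, counted from the complex of the two partners; a bond's progress is the share made of its change in Wiberg bond order between the path's two ends. This step's barrier is 18.8 kcal/mol and its reaction energy -25.5 kcal/mol. The saddle point has C6-C4 at 2.17 Å (bond order 0.38) and N2-C3 at 2.46 Å (bond order 0.24). On the mean the two forming bonds have come 32% of their way at the saddle point; the 657 steps of its class computed alike show a median of 34%, eight of ten between 27% and 39%: this step lies inside that span. These steps split at their median reaction energy, -23.3 kcal/mol: the more downhill half has its saddle points at a median of 32%, the other half at 37%: in this class the bonds have come less far at the saddle points of the more downhill steps; this step is of the more downhill half. Beside two other classes computed alike, from the most downhill on, each with its median reaction energy and the median of how far the bonds have come at its saddle points: a 1,3-dipolar cycloaddition of an azomethine imine to an alkyne, 57 steps: -58.7 kcal/mol, 24%; this step's class, 657 steps: -23.3 kcal/mol, 34%; a four-electron ring opening of a 1-azetine, 284 steps: -6.2 kcal/mol, 46%. Within 7 points of the median of this step's class: there lie eight of ten or more of its steps, and so much a next step of the class has to allow for; less far the more downhill that next step is. For steps of this kind the more reliable ωB97M-V/def2-TZVP puts the reaction energy about 8 kcal/mol lower than B3LYP-D3(BJ)/def2-SVP does, which would make it about -34 kcal/mol for this step. At ωB97M-V/def2-TZVP the median reaction energy for this step's class would be about -31 kcal/mol in place of -23.3 kcal/mol.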